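I begin at the reactant end of the path, with the whole step in front of me: `COC(=O)[C:5]([C:3](C1OCCO1)=[CH2:2])=[N+:6]=[N-:1]>>COC(=O)[C:5]1=[C:3](C2OCCO2)[CH2:2][N:1]=[N:6]1`. I read the left side atom by atom. C5 carries the ester group and is double-bonded to N6. N6 is double-bonded to N1, the terminal nitrogen. As drawn, N6 has a formal plus charge and N1 a formal minus charge. C5 is also bonded to C3. C3 bears the dioxolane ring and is double-bonded to C2, a methylene end. So the chain runs C2, C3, C5, N6, N1, five atoms in a row. C2 and N1 are the two ends of that chain.

Now the right side. The product holds a new ring of five atoms. That ring runs through C5, C3, C2, N1 and N6. The formal charges are gone. I commit to my list of changes. C2-N1 forms. C2-C3 drops to a single bond. C3-C5 rises to a double bond. C5-N6 drops to a single bond. N6-N1 is drawn double on both sides, and I leave it at that. The ester group stays on C5, and the dioxolane ring stays on C3.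

As drawn, from left to right, this step is a 1,5-electrocyclisation of a vinyldiazo compound to a 3H-pyrazole.

Now I fix the terms I will work in. Energies are given in electronic energy at B3LYP-D3(BJ)/def2-SVP in the gas phase, unless something else is named, and a barrier is counted from the minimum at the reactant end of the path. Charges are IAO charges and bond orders are Wiberg bond orders in the IAO basis.

I watch the pair that has to join, C2 and N1. In the calculation, at 25% of the stretch of the path in which the bonds change the electronic energy at B3LYP-D3(BJ)/def2-SVP in the gas phase is 23.6 kcal/mol above the minimum at the reactant end of the path, with C2-N1 at 2.36 Å (bond order 0.21).

Where does the transition state lie? The transition state lies at 48% of the stretch of the path in which the bonds change. And how does that place count by the bond changes? Judged by how far the bond changes have come, the transition state is central.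

How high is that saddle point? The climb comes out as a barrier of 29.0 kcal/mol in electronic energy above the minimum at the reactant end of the path at B3LYP-D3(BJ)/def2-SVP in the gas phase. Beside it stands a barrier of 29.9 kcal/mol in electronic energy above the minimum at the reactant end of the path at ωB97M-V/def2-TZVP//B3LYP-D3(BJ)/def2-SVP in the gas phase.

I stay with C2-N1. Where on the stretch is it half changed? C2-N1 is half changed at 52% of the stretch of the path in which the bonds change. Does the path break into stages? The path has a single stage.

Back to C2 and N1 now. In the computed path, at 73% of the stretch of the path in which the bonds change the electronic energy at B3LYP-D3(BJ)/def2-SVP in the gas phase is 21.2 kcal/mol above the minimum at the reactant end of the path, with C2-N1 at 1.86 Å (bond order 0.78). I note that at 73% of that stretch the path is not yet at its end: the energy there lies 23.6 kcal/mol above the minimum at the product end of the path. The whole step carries a reaction energy of -2.4 kcal/mol in electronic energy between the minima at the two ends of the path at B3LYP-D3(BJ)/def2-SVP in the gas phase.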